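`CC(=O)OCS(=O)(=O)[N:5]=[S@:9](C)[CH2:3][CH3:2]`

Notes to self, read the drawing before touching any energy. S9 carries a methyl group and an ethyl group, and N5, double-bonded to S9, carries a sulfonyl group. The sulfonyl sulfur in turn bears a methylene group with an ester group on it. In the ethyl group, C3 is the methylene on S9 and C2 is the methyl end, which holds H2.

Written out, the step is `CC(=O)OCS(=O)(=O)[N:5]=[S@:9](C)[CH2:3][CH3:2]>>[CH2:2]=[CH2:3].CC(=O)OCS(=O)(=O)[NH:5][S:9]C`.

As drawn, from left to right, this step is a syn elimination of a sulfilimine over five centres, the nitrogen taking the beta hydrogen, giving an alkene and a sulfenamide.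

So H2-N5 forms, while H2-C2 breaks and C3-S9 breaks. C2-C3 rises to a double bond, N5-S9 drops to a single bond, and ethylene leaves. S9 stays bonded to N5 and keeps its methyl group.

The forecaster pictured N5 as an internal base swinging toward H2. It reasoned, mistakenly, that the electrons of C3-S9 would flow into the new pi bond, when in fact they leave with sulfur and those of H2-C2 form the pi bond. The forecaster judged that the ethyl group would pay a price for lining up its hydrogen toward nitrogen. The forecaster argued that the sulfonyl group would weaken N5 as a base, and that this would push the barrier up. The forecaster reasoned that the lost carbon-sulfur and carbon-hydrogen bonds would be repaid only by a pi bond and a nitrogen-hydrogen bond. It concluded that the step should be uphill in electronic energy.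

Now, how high is the saddle point?

Unless something else is named, an energy here is an electronic energy at ωB97M-V/def2-TZVP on geometries from B3LYP-D3(BJ)/def2-SVP in the gas phase, and a barrier is counted from the reactant at its lowest located minimum.

The climb comes to a barrier in electronic energy above the reactant at its lowest located minimum at ωB97M-V/def2-TZVP//B3LYP-D3(BJ)/def2-SVP in the gas phase that comes to 34.9 kcal/mol.

The blind forecast of 28.0 kcal/mol for the barrier in electronic energy above the reactant at its lowest located minimum at ωB97M-V/def2-TZVP//B3LYP-D3(BJ)/def2-SVP in the gas phase was 6.9 kcal/mol too low.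

From where else can the count begin? The minimum at the reactant end of the path is a starting point of its own, and from there the calculation has a barrier in electronic energy above the minimum at the reactant end of the path at ωB97M-V/def2-TZVP//B3LYP-D3(BJ)/def2-SVP in the gas phase that comes to 35.2 kcal/mol.

Next, keep the geometries and swap the level: on the geometries optimised at B3LYP-D3(BJ)/def2-SVP, the saddle point's and those of the minima on both sides, the barrier in electronic energy above the reactant at its lowest located minimum in the gas phase comes to 24.6 kcal/mol at B3LYP-D3(BJ)/def2-SVP, 26.7 kcal/mol at B3LYP-D3(BJ)/6-31G(d), 28.7 kcal/mol at ωB97X-D/6-311+G(d,p) and 34.9 kcal/mol at ωB97M-V/def2-TZVP.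

Taking the levels one at a time, going from B3LYP-D3(BJ)/def2-SVP to B3LYP-D3(BJ)/6-31G(d)//B3LYP-D3(BJ)/def2-SVP, in electronic energy in the gas phase, raises the barrier, counted from the reactant at its lowest located minimum, by 2.1 kcal/mol.

In the same way, going from B3LYP-D3(BJ)/def2-SVP to ωB97X-D/6-311+G(d,p)//B3LYP-D3(BJ)/def2-SVP, in electronic energy in the gas phase, raises the barrier, counted from the reactant at its lowest located minimum, by 4.1 kcal/mol.

Where does the step lead?

The path ends at a reaction energy in electronic energy between the minima at the two ends of the path at ωB97M-V/def2-TZVP//B3LYP-D3(BJ)/def2-SVP in the gas phase that comes to 4.3 kcal/mol.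

The geometry's own level has a reaction energy in electronic energy between the minima at the two ends of the path at B3LYP-D3(BJ)/def2-SVP in the gas phase that comes to -3.7 kcal/mol.

The separated molecules come with a reaction energy in electronic energy between the separate, relaxed molecules of the two sides at ωB97M-V/def2-TZVP//B3LYP-D3(BJ)/def2-SVP in the gas phase that comes to 8.5 kcal/mol.

The blind forecast of 8.0 kcal/mol for the reaction energy in electronic energy between the separate, relaxed molecules of the two sides at ωB97M-V/def2-TZVP//B3LYP-D3(BJ)/def2-SVP in the gas phase was 0.5 kcal/mol too low, which counts as a hit.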